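`NC(=O)[N+:2](O)([O-:8])[CH2:5]O`

A carbamoyl group, a hydroxyl group, the oxygen O8 and the hydroxymethyl carbon C5 all sit on N2 in the step `NC(=O)[N+:2](O)([O-:8])[CH2:5]O>>NC(=O)[N:2](O)[O:8][CH2:5]O`. The steps of one class all share one pattern of changing bonds between the same elements; in this step a carbon-oxygen bond forms and a carbon-nitrogen bond breaks; the members are steps that start from one molecule, taken from a public data set and computed anew. Of a structure only the changing bonds, and which of them have an atom in common, decide on membership; 10 non-hydrogen atoms is the largest member's size. The reactant is one neutral molecule with four substituents on a single nitrogen: N2 carries a formal positive charge, and O8, bonded to N2 alone, carries a formal negative charge. The carbamoyl group is joined to N2 through its carbonyl carbon, which also bears the carbonyl oxygen and an amino group. C5 is a methylene carbon bearing a hydroxyl group, and its one bond to a reacting partner in the reactant runs to N2. C5 and O8 are each bonded directly to N2, and they stand one atom apart across that nitrogen. The step shifts C5 from N2 to O8: C5-O8 forms and C5-N2 breaks, and these two bonds share C5. At the saddle point the reacting atoms C5, N2 and O8 form a ring of three atoms. In the product `NC(=O)[N:2](O)[O:8][CH2:5]O`, O8 bridges N2 and C5, both formal charges are gone, N2 bears three substituents, and C5 bears two oxygens. Gas phase, electronic energies, barriers from the minimum at the reactant end of the path; the geometries come from B3LYP-D3(BJ)/def2-SVP. -0.8 kcal/mol: by so much this step's barrier moves from B3LYP-D3(BJ)/def2-SVP, 52.3 kcal/mol, to ωB97M-V/def2-TZVP, 51.5 kcal/mol. Eight of ten of the 145 steps of its class computed alike show a move between -2.4 kcal/mol and +2.8 kcal/mol, with a median of +0.6 kcal/mol: this step lies inside that span. A median move of +0.6 kcal/mol is less than the scatter around it: the allowance counts for more than the median; what carries over to a next step computed alike is the barrier at B3LYP-D3(BJ)/def2-SVP plus the class's median, with an allowance of 3.0 kcal/mol, as an estimate of the barrier at ωB97M-V/def2-TZVP: it held in eight of ten or more of these steps. With nothing added this step's barrier at B3LYP-D3(BJ)/def2-SVP lies 0.8 kcal/mol from the one at ωB97M-V/def2-TZVP; the class's median brings it to 52.9 kcal/mol, which is 1.4 kcal/mol off: within the allowance; on this step the median added makes the miss larger, not smaller. The 145 steps counted include this step.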